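Reading the left side of the drawing: `CC/[CH:1]=[N+:4](/C)[O-:5]` has an ethyl group and one hydrogen on C1, a methyl group on N4, and O5 bonded to N4 alone, while `C[C:9]([N+](=O)[O-])=[CH2:3]` has a methyl group and a nitro group on C9, with C3 as a bare methylene end. The right side is `CC[C@@H:1]1[N:4](C)[O:5][CH2:3][C@:9]1(C)[N+](=O)[O-]`. As drawn, from left to right, this step is a 1,3-dipolar cycloaddition of a nitrone to an alkene. In the nitrone, the three atoms in play are C1, N4 and O5, with a carbon-nitrogen double bond, a formal positive charge on N4 and a formal negative charge on O5. In the alkene, the two atoms in play are C9 and C3, joined by the double bond. Two bonds are new on the product side: C1-C9 forms and O5-C3 forms. C1-N4 drops to a single bond, and C9-C3 drops to a single bond. The product has a ring of five atoms, in the order C1, N4, O5, C3, C9. N4 and O5 carry no formal charge there. C9 has no hydrogen on it, and C3 has become a ring methylene bonded to O5. Both C1 and C9 are drawn as stereocentres in the product. One set of geometries, optimised at B3LYP-D3(BJ)/def2-SVP, serves both levels; electronic energies in the gas phase are used throughout; reaction energies are differences between the separate, relaxed molecules of the two sides. This step's reaction energy is -26.9 kcal/mol at B3LYP-D3(BJ)/def2-SVP and -18.3 kcal/mol at B3LYP-D3(BJ)/def2-TZVP: the reaction energy shifts by +8.6 kcal/mol. In this class, with 482 steps counted, the same change of level shifts the reaction energy by +7.3 kcal/mol in the median, by +6.2 kcal/mol to +8.4 kcal/mol in eight of ten; this step is among those counted and lies over that span. For a further step in this class, its reaction energy at B3LYP-D3(BJ)/def2-SVP plus 7.3 kcal/mol stands for the one at B3LYP-D3(BJ)/def2-TZVP, allowing 1.1 kcal/mol (how far the span above reaches from its median); that margin is on the change of level alone. Applied to this step, the rule turns -26.9 kcal/mol into -19.6 kcal/mol (plus 7.3 kcal/mol), where B3LYP-D3(BJ)/def2-TZVP gives -18.3 kcal/mol, 1.3 kcal/mol away, outside the margin. This step's reaction energy is better taken from ωB97M-V/def2-TZVP, which on the same geometries gives -30.1 kcal/mol.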